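How high is the barrier when the amide turns in these two molecules? Behind energies and geometries stands a neural network potential named OrbMol v2. Begin with the drawings: case A is `[CH2:3](c1c(noc1C)-c1ccccc1)[N:2]([C:4](=[O:5])C)[c:1]1ccc(N(CC)CC)cc1`, and case B is `[nH]1cc([C:8](=[O:10])[N:9]([c:11]2ccc(cc2)C(C)(C)C)[CH2:7][c:6]2cccnc2)nc1`. Each shows a turn about the carbon-nitrogen bond in an N-aryl amide.

The moving part has the same frame in both drawings. A carbonyl carbon is bonded to an amide nitrogen, and that nitrogen also holds a benzene ring and a methylene. In case A, N2 is bonded to C4, to C1 of a benzene ring with a diethylamino group opposite it, and to C3, which leads to an isoxazole ring bearing a phenyl and a methyl. In case B, N9 is bonded to C8, to C11 of a benzene ring with a tert-butyl group opposite it, and to C7, which leads through C6 to a pyridine ring. The carbonyl carbons differ: C4 carries a methyl, while C8 carries an imidazole ring.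

The side of O5 of case A is held by C3 in the starting form and by C1 in the final form. C4-N2 of case A is 1.37 Å in the starting form, 1.44 Å at the top of the barrier and 1.37 Å in the final form. Barriers start from the starting minimum, as gas-phase electronic energy. The turn takes a climb of 19.7 kcal/mol to the saddle point for case A. Each barrier comes from one starting conformer only. The step of case A ends 6.6 kcal/mol above its start. OrbMol v2 aims to copy ωB97M-V in def2-TZVPD.

The side of O10 of case B is held by C7 in the starting form and by C11 in the final form. At the top of the barrier C8-N9 of case B comes to 1.43 Å; it is 1.37 Å in the starting form and 1.36 Å in the final form. A turn about C11-N9 of case B comes with the motion, and the group joined through C7-C6 of case B turns as well. This path demands a climb of 13.3 kcal/mol to the saddle point for case B. A single transition state was found in each molecule, and more may exist. Counted from the start, the final form of case B is 2.5 kcal/mol higher.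

Case A has the higher barrier, 6.4 kcal/mol above that of case B. Keep both drawings in view, with the methyl on C4 and the imidazole ring on C8. These are different molecules, so a gap in barrier need not come from the axis alone.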